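`C1CC([C:7](C2CCC2)([C:6]#[N:3])[SiH3:1])C1`

Student: This cyano compound carries a silyl group, so how high is the barrier of its step, and how much does that number depend on the level of theory?

Tutor: Start with the drawing and leave the energies for later. C7 carries four groups: two cyclobutyl rings, the silyl group through Si1, and the cyano group, whose carbon C6 is joined by a triple bond to N3. Each cyclobutyl ring has four carbons. As drawn, C7 and C6 stand between Si1 and N3. The step runs `C1CC([C:7](C2CCC2)([C:6]#[N:3])[SiH3:1])C1>>C1CC([C:7](C2CCC2)=[C:6]=[N:3][SiH3:1])C1`.

The step drawn here, read from left to right, is a 1,3 shift of silicon from carbon to nitrogen in alpha-silyl nitriles.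

Now read the two sides against each other. Si1-C7 breaks and Si1-N3 forms. C7-C6 rises to a double bond, and the triple bond C6-N3 becomes a double bond. Both cyclobutyl rings stay as they are.

The saddle point and the minima on both sides were optimised at B3LYP-D3(BJ)/def2-SVP. The levels M06-2X/6-31G(d) and M06-2X/def2-TZVP are single points on those geometries. So three questions are open. What does going to each of the other two levels do to the barrier? How high is the barrier at each level? And where does the product lie relative to the reactant at each of them?

Here the level is B3LYP-D3(BJ)/def2-SVP in the gas phase, energies are told in electronic energy and a barrier is measured from the reactant at its lowest located minimum, save where something else is named.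

Take the shifts one level at a time. From B3LYP-D3(BJ)/def2-SVP to M06-2X/6-31G(d)//B3LYP-D3(BJ)/def2-SVP the barrier, counted from the reactant at its lowest located minimum, moves by 0.1 kcal/mol: the two values count as about the same; both barriers are in electronic energy in the gas phase. The next level uses the same structures, and from B3LYP-D3(BJ)/def2-SVP to M06-2X/def2-TZVP//B3LYP-D3(BJ)/def2-SVP the barrier, counted from the reactant at its lowest located minimum, falls by 2.7 kcal/mol; both barriers are in electronic energy in the gas phase.

Now the barriers themselves, in the same order. The step from `N#CC([SiH3])(C1CCC1)C1CCC1` carries a 54.0 kcal/mol barrier at B3LYP-D3(BJ)/def2-SVP in the gas phase, in electronic energy, above the reactant at its lowest located minimum. The first single point gives a 54.1 kcal/mol barrier at M06-2X/6-31G(d)//B3LYP-D3(BJ)/def2-SVP in the gas phase, in electronic energy, above the reactant at its lowest located minimum. The second single point gives a 51.3 kcal/mol barrier at M06-2X/def2-TZVP//B3LYP-D3(BJ)/def2-SVP in the gas phase, in electronic energy, above the reactant at its lowest located minimum.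

That leaves the end of the path, `[SiH3:1][N:3]=[C:6]=[C:7](C1CCC1)C1CCC1`, where C6 stands between two double bonds. The step from the silyl group on carbon to the silyl group on nitrogen comes with a reaction energy of 8.6 kcal/mol at B3LYP-D3(BJ)/def2-SVP in the gas phase, in electronic energy, between the reactant and the product, each at its lowest located minimum. The first single point gives a reaction energy of 13.4 kcal/mol at M06-2X/6-31G(d)//B3LYP-D3(BJ)/def2-SVP in the gas phase, in electronic energy, between the reactant and the product, each at its lowest located minimum. The second single point gives a reaction energy of 9.7 kcal/mol at M06-2X/def2-TZVP//B3LYP-D3(BJ)/def2-SVP in the gas phase, in electronic energy, between the reactant and the product, each at its lowest located minimum.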